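`C1C[C:6]([CH3:4])=[C:1]([CH-:5][N+:3]#[C:9]C2CC2)C1`

Start with the bonds: which of H4-C9 and H4-C4 has to be made, and which has to be broken, in `C1C[C:6]([CH3:4])=[C:1]([CH-:5][N+:3]#[C:9]C2CC2)C1>>C1C[C:6](=[CH2:4])/[C:1](=[CH:5]\[N:3]=[CH:9]\C2CC2)C1`? As drawn, from left to right, this step is a [1,6] shift of hydrogen from a methyl group, cis to the dipole on the far carbon of the vinyl group, to the nitrile carbon of a C-vinyl nitrile ylide, giving a 2-azatriene. You can answer from the drawing: H4-C9 is the new bond, and H4-C4 breaks. Now look at the left side, one molecule, `[CH3:4][C:6]1=[C:1]([CH-:5][N+:3]#[C:9]C2CC2)CCC1`. It carries a minus charge on C5 and a plus charge on N3. Its ring is a cyclopentene: five carbons and one double bond. Where does that double bond lie? Between C1 and C6, and in the product C6-C1 drops to a single bond. C4 is the methyl carbon on C6. Once H4 has left it, C4-C6 rises to a double bond, and you have a methylene end on the ring. C5 is the ylide carbon on C1, and C1-C5 rises to a double bond. What sits at C9, the atom that receives H4? A cyclopropyl group, and the new H4-C9 bond stands beside it. And the right side? It is again one molecule, `C=C1CCC/C1=C/N=C/C1CC1`, and you will find no formal charge anywhere in it. The nitrogen-carbon triple bond of the left side is a double bond here.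

Throughout this class one molecule becomes another; a reaction energy here is the product side's energy less the reactant side's, taken between the reactant and the product, each at its lowest located minimum; the level is B3LYP-D3(BJ)/def2-SVP in the gas phase, for geometries and harmonic frequencies too; free energies are for ideal gases at 298.15 K, each species at 1 atm; the entropy term of a correction is minus that temperature times the change of entropy, so a loss of entropy gives it a plus sign. This step's reaction energy: -20.0 kcal/mol in electronic energy, -18.4 kcal/mol in free energy; the correction is +1.6 kcal/mol. By itself the entropy term is +1.3 kcal/mol: no molecule is gained or lost, so almost none of the free motion becomes vibration, or vibration free motion; the rest of the correction, +0.3 kcal/mol, is zero-point energy and thermal enthalpy. Taking every class together, over 17,607 computed steps in which one molecule becomes another, none larger than 26 non-hydrogen atoms, +0.1 kcal/mol is the median correction, and from -1.6 kcal/mol to +3.1 kcal/mol lie four in five; without a class to go by, the rule by the count of molecules gives the estimate: the electronic reaction energy itself, with a margin of 3.0 kcal/mol. Narrowed to this class (166 counted steps) the median correction is +2.2 kcal/mol and four in five fall between +1.3 kcal/mol and +3.2 kcal/mol; this step lies inside that range. Knowing the class sharpens the estimate: add 2.2 kcal/mol to the electronic reaction energy of a further step to reach the one in free energy, margin 1.0 kcal/mol, and at least four in five of the counted corrections lie that near the median; what the margin covers is the correction's spread, not the error of a reaction energy. Here the rule by the count of molecules leaves -20.0 kcal/mol as it stands, and the calculation gives -18.4 kcal/mol: a gap of 1.6 kcal/mol, inside that rule's margin of 3.0 kcal/mol. Worked with the class's median, -20.0 kcal/mol plus 2.2 kcal/mol comes to -17.8 kcal/mol, which lies 0.6 kcal/mol from the computed -18.4 kcal/mol, inside the class's margin of 1.0 kcal/mol; here the class's rule comes nearer.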